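A: Here is the step as drawn: `C[C@@H:9]1[N:3]=[N:5][CH2:6][CH:8]=[C:4]1Cl>>C/[CH:9]=[C:4](\Cl)[CH:8]=[CH2:6].[N:3]#[N:5]`. The reactant `C[C@@H:9]1[N:3]=[N:5][CH2:6][CH:8]=[C:4]1Cl` is a six-membered ring. C9 carries a methyl group and one hydrogen, and it is bonded to N3. C4, its neighbour in the ring, carries the chlorine. On the other side of the azo unit, C6 is a bare methylene bonded to N5. C8 carries one hydrogen and has a double bond to C4.

B: So the two carbons that hold on to nitrogen differ. One is substituted and the other is not. What must change?

A: C9-N3 breaks and C6-N5 breaks. N3 and N5 leave as dinitrogen, `N#N`. C9-C4 rises to a double bond, C8-C6 rises to a double bond, and C4-C8 drops to a single bond. That leaves the open-chain diene `[CH2:6]=[CH:8]/[C:4](Cl)=[CH:9]/C`, with the chlorine on C4 and the methyl group on C9. The step drawn here, read from left to right, is a retro-Diels-Alder loss of dinitrogen from a 3,6-dihydropyridazine to a diene.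

B: Take the structures alone, with no number yet. How many stages would one expect?

A: One. The forecaster reasoned that no charge would need stabilising on an ionic route, and that a diradical would not last against the drive to lose dinitrogen. It concluded that a single stage should pass through one transition state.

B: And where would that transition state lie?

A: The forecaster argued that losing dinitrogen should be strongly exothermic, so the transition state should lie early. The forecaster inferred the size of the barrier from that early position.

B: Both substituents stand at one end of the ring in the drawing. Which carbon-nitrogen bond would go first?

A: The forecaster reasoned that the methyl group and the chlorine should both help delocalise partial radical or cationic character at C9, with no such help expected at the methylene C6; it was mistaken about the chlorine, which sits on the middle carbon of C9's allyl unit and could delocalise such character from C6 but not from C9. It expected C9-N3 to loosen before C6-N5, on a path that would stay single-stage.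

B: Now the calculation. On what footing do its numbers stand?

A: Two conventions apply throughout. Barriers are counted from the minimum at the reactant end of the path; unless something else is named they are given in electronic energy, in the gas phase, at B3LYP-D3(BJ)/def2-SVP. The charges are IAO charges and the bond orders are of Wiberg's kind, in the IAO basis.

B: Then walk the path from the reactant end. What is there to look at on the climb?

A: The two carbon-nitrogen bonds, each with its length and its bond order. 25% into the stretch of the path in which the bonds change, the electronic energy at B3LYP-D3(BJ)/def2-SVP in the gas phase stands at 8.1 kcal/mol above the minimum at the reactant end of the path; C9-N3 is 1.84 Å long (bond order 0.58), C6-N5 is 1.78 Å long (0.63).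

B: Where along the stretch is the top?

A: The transition state comes at 26% of the stretch of the path in which the bonds change. The blind forecast that the transition state would be early holds: judged by how far the bond changes have come, the transition state is early.

B: How high is that saddle point?

A: The climb comes out as a barrier of 8.2 kcal/mol in electronic energy above the minimum at the reactant end of the path at B3LYP-D3(BJ)/def2-SVP in the gas phase. A further calculation gives a barrier of 11.3 kcal/mol in electronic energy above the minimum at the reactant end of the path at ωB97M-V/def2-TZVP//B3LYP-D3(BJ)/def2-SVP in the gas phase. For the height, the blind forecast of 30.0 kcal/mol for the barrier in electronic energy above the minimum at the reactant end of the path at B3LYP-D3(BJ)/def2-SVP in the gas phase came out 21.8 kcal/mol too high.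

B: And the two carbon-nitrogen bonds, do they change one after the other?

A: At the transition state, C9-N3 and C6-N5 are about equally far along. C9-N3 reaches half of its change at 33% of the stretch of the path in which the bonds change, and C6-N5 reaches half of its change at 35% of that stretch. As to the sequence, the blind forecast that C9-N3 would change before C6-N5 along the path does not hold: along the path C9-N3 and C6-N5 change together. The forecast that the path would run in one stage holds: along the path the bonds change in one stage.

B: What is left to look at toward the far end of the stretch?

A: The same two bonds, with the energy beside them. 98% into the stretch of the path in which the bonds change, the electronic energy at B3LYP-D3(BJ)/def2-SVP in the gas phase stands at 22.8 kcal/mol below the minimum at the reactant end of the path; C9-N3 is 2.49 Å long (bond order 0.05), C6-N5 is 2.56 Å long (0.05). At 98% of that stretch the path is not yet at its end: the energy there lies 10.5 kcal/mol above the minimum at the product end of the path. The calculation finds a reaction energy in electronic energy between the minima at the two ends of the path at B3LYP-D3(BJ)/def2-SVP in the gas phase that comes to -33.3 kcal/mol.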